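Let us begin with what the forecaster could see: the structures, the bonds that change, the level and the medium. What it could not see is any number of the calculation. We put the drawing on the board: `CC(=O)[C:9](=[CH2:6])/[CH:8]=[CH:4]\[CH3:2]>>CC(=O)/[C:9]([CH3:6])=[CH:8]/[CH:4]=[CH2:2]`.

The step drawn here, read from left to right, is a [1,5]-sigmatropic hydrogen shift.

Let us read the structures slowly. C9 carries the acetyl group and is joined by a double bond to the methylene carbon C6 and by a single bond to C8. C8 is double-bonded to C4, and C4 holds the methyl carbon C2, which bears H2. In the drawing H2 leaves C2 and arrives on C6: the H2-C2 bond breaks and the H2-C6 bond forms. C2-C4 and C8-C9 each rise to a double bond, and C4-C8 and C9-C6 each drop to a single bond. The acetyl group stays on C9 on both sides.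

Now we follow the forecaster from those drawings alone. The forecaster reasoned that the ketone should polarize the array and stabilize the delocalized transition state. It reasoned that the acetyl group should lower the barrier slightly against a bare hydrocarbon diene. From that the forecaster inferred a figure for the barrier of this open-chain shift. The forecaster thought the product should be marginally more stable and the step close to thermoneutral. It reasoned that H2 would pass between two carbons of comparable character. The transition state should then be essentially symmetric, with the two partial bonds to H2 stretched alike. The forecaster expected H2-C2 to be a hair shorter than H2-C6, reasoning that C2 would give up a hydrogen from a saturated carbon and that C6 would have to pyramidalize. A central transition state should be the result.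

Now we turn to the calculation. Before any energy goes on the board, we fix the ground rules: the level is ωB97X-D/def2-TZVP//B3LYP-D3(BJ)/def2-SVP in the gas phase and the energies are given in electronic energy, unless something else is named; a barrier is counted from the reactant at its lowest located minimum. Across the step as drawn stands a reaction energy in electronic energy between the separate, relaxed molecules of the two sides at ωB97X-D/def2-TZVP//B3LYP-D3(BJ)/def2-SVP in the gas phase that comes to -5.1 kcal/mol.

How high is the climb? Keeping the structures of the saddle point and of the minima on both sides as B3LYP-D3(BJ)/def2-SVP gave them, the barrier in electronic energy above the reactant at its lowest located minimum in the gas phase is 30.6 kcal/mol at B3LYP-D3(BJ)/def2-SVP, 31.8 kcal/mol at B3LYP-D3(BJ)/def2-TZVP, 34.6 kcal/mol at M06-2X/6-31G(d), 34.5 kcal/mol at M06-2X/def2-TZVP and 34.6 kcal/mol at ωB97X-D/def2-TZVP. The blind forecast of 32.0 kcal/mol for the barrier in electronic energy above the reactant at its lowest located minimum at ωB97X-D/def2-TZVP//B3LYP-D3(BJ)/def2-SVP in the gas phase was 2.6 kcal/mol too low.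

Next we go to the geometry around the travelling hydrogen. We begin on the C2 side, with H2-C2 measuring 1.10 Å at the reactant end of the path. Next to it on the board goes H2-C2 measuring 1.42 Å at the transition state. The forecast of 1.39 Å for H2-C2 was 0.03 Å too short, which counts as a hit.

The other side of the hydrogen gets H2-C6 measuring 1.10 Å at the product end of the path, and beside it H2-C6 measuring 1.43 Å at the transition state. The forecast of 1.42 Å for H2-C6 was 0.01 Å too short, which counts as a hit. H2-C6 at the transition state, 1.43 Å, and H2-C2, 1.42 Å, are about the same.

Charges and bond orders come next. By bond order is meant the Wiberg bond order in the IAO basis, by charge the IAO charge, at B3LYP-D3(BJ)/def2-SVP. For the carbon giving up the hydrogen we write a charge of -0.39 e on C2 at the reactant end of the path beside a charge of -0.33 e on C2 at the transition state. For the carbon receiving it we write a charge of -0.24 e on C6 at the reactant end of the path beside a charge of -0.32 e on C6 at the transition state. The travelling hydrogen carries a charge of 0.14 e on H2 at the reactant end of the path and a charge of 0.14 e on H2 at the transition state.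

Along the carbon chain we write C2-C4 with a bond order of 1.36 and C8-C9 with a bond order of 1.38. Beside them go C4-C8 with a bond order of 1.49 and C9-C6 with a bond order of 1.34. The two bonds to H2 get a line of their own, H2-C6 with a bond order of 0.46 and H2-C2 with a bond order of 0.47.

H2-C6 has made 48% of its change in bond order, and H2-C2 has made 51% of its change in bond order. H2-C2 and H2-C6 are about equally far along at the transition state. On average the two forming and breaking bonds stand at 49% of their change in bond order at the transition state. To that we add a synchronicity of 0.97 at the transition state. Along the path the bonds change in one stage. And so to the look of the transition state: the blind forecast that the transition state would be central holds: this is a central transition state.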